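`c1ccc(-c2ccc[c:3]([N:5]=[N+:4]=[N-:1])[n:9]2)cc1`

Let us start with what is drawn on the board. A six-membered ring holds the ring nitrogen N9. On one side of N9 sits C3, which carries the azide group through N5. On the other side of N9 sits a ring carbon with a phenyl group. The azide chain runs N5, N4, N1, with a formal positive charge on N4 and a formal negative charge on the terminal N1. The reaction as drawn is `c1ccc(-c2ccc[c:3]([N:5]=[N+:4]=[N-:1])[n:9]2)cc1>>c1ccc(-c2ccc[c:3]3[n:5][n:4][n:1][n:9]23)cc1`. On the right, N1 is bonded to N9: N9-N1 forms, and the atoms C3, N5, N4, N1 and N9 make a five-membered ring fused to the six-membered one.

As drawn, from left to right, this step is an azide-tetrazole ring closure.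

How high is the saddle point between these two structures? When we say "the barrier", which number do we write down? And how far does that number move as we change the kind of energy?

We need a convention before we write anything: what follows is electronic energy at ωB97M-V/def2-TZVP on geometries from B3LYP-D3(BJ)/def2-SVP in the gas phase wherever nothing else is named, with each barrier counted from the reactant at its lowest located minimum. For the closure of N9-N1, the calculation finds a 19.7 kcal/mol barrier in electronic energy above the reactant at its lowest located minimum at ωB97M-V/def2-TZVP//B3LYP-D3(BJ)/def2-SVP in the gas phase.

Now we go through the kinds of energy one at a time. Zero-point energy comes in next, and the saddle point then carries a 19.2 kcal/mol barrier in electronic energy with zero-point energy above the reactant at its lowest located minimum at ωB97M-V/def2-TZVP//B3LYP-D3(BJ)/def2-SVP in the gas phase. Enthalpy is the following kind, and here we write an 18.6 kcal/mol barrier in enthalpy above the reactant at its lowest located minimum at ωB97M-V/def2-TZVP//B3LYP-D3(BJ)/def2-SVP in the gas phase. The enthalpy of activation is the enthalpy of the saddle point minus that of the reactant, where each enthalpy is the electronic energy plus the zero-point energy, the thermal energy at the chosen temperature and the pressure-volume term. Going from electronic energy to enthalpy at B3LYP-D3(BJ)/def2-SVP in the gas phase lowers the barrier, counted from the reactant at its lowest located minimum, by 1.1 kcal/mol.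

What do we have once we pass to free energy? The board now shows a 20.6 kcal/mol barrier in free energy (harmonic, 1 atm) above the reactant at its lowest located minimum at ωB97M-V/def2-TZVP//B3LYP-D3(BJ)/def2-SVP in the gas phase. Next we take up the treatment of the low modes, which brings us to a 20.1 kcal/mol barrier in free energy (low modes after Grimme, 1 atm) above the reactant at its lowest located minimum at ωB97M-V/def2-TZVP//B3LYP-D3(BJ)/def2-SVP in the gas phase. The standard state is the remaining switch, and with it we arrive at a 20.1 kcal/mol barrier in free energy (low modes after Grimme, 1 M) above the reactant at its lowest located minimum at ωB97M-V/def2-TZVP//B3LYP-D3(BJ)/def2-SVP in the gas phase. The harmonic treatment, with that same switch, stands at a 20.6 kcal/mol barrier in free energy (harmonic, 1 M) above the reactant at its lowest located minimum at ωB97M-V/def2-TZVP//B3LYP-D3(BJ)/def2-SVP in the gas phase.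

Where does the step lead? The step has a 2.9 kcal/mol reaction energy in electronic energy between the minima at the two ends of the path at B3LYP-D3(BJ)/def2-SVP in the gas phase. It also has a -3.1 kcal/mol reaction energy in electronic energy between the minima at the two ends of the path at ωB97M-V/def2-TZVP//B3LYP-D3(BJ)/def2-SVP in the gas phase.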